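Start with what is drawn. The nitrile oxide `CC(C)[C:9]#[N+:1][O-:2]` carries an isopropyl group on C9, and its chain runs from C9 over N1 to the formally negative O2. The alkene `CO[C:5](C)=[CH2:7]` has a methoxy group and a methyl group on C5, while C7 is a bare methylene end.

Which bonds must change? C9-C7 forms and O2-C5 forms, and the reacting atoms make a ring of five atoms at the transition state. C7-C5 drops to a single bond. The product `CO[C@@:5]1(C)[CH2:7][C:9](C(C)C)=[N:1][O:2]1` holds a ring carbon C5 that bears two oxygen atoms.

How high would the climb be, judged from the structures alone? The forecaster reasoned that the methoxy group makes the alkene a willing partner and should bring the barrier down against a plain alkene. It expected the two substituents on C5 and the isopropyl group on C9 to give some of that back.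

How much energy would be set free? The forecaster argued that one carbon-carbon pi bond and part of the carbon-nitrogen multiple bond would be traded for two sigma bonds. It expected the doubly oxygen-bearing C5 to add further stabilisation.

Now a convention is needed: the level is ωB97M-V/def2-TZVP//B3LYP-D3(BJ)/def2-SVP in the gas phase and the energies are given in electronic energy, unless something else is named; a barrier is counted from the separated molecules.

For the saddle point the calculation finds a 15.2 kcal/mol barrier in electronic energy above the separated molecules at ωB97M-V/def2-TZVP//B3LYP-D3(BJ)/def2-SVP in the gas phase. On the height of the climb: the blind forecast of 12.0 kcal/mol for the barrier in electronic energy above the separated molecules at ωB97M-V/def2-TZVP//B3LYP-D3(BJ)/def2-SVP in the gas phase was 3.2 kcal/mol too low.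

The two sides of the reaction are separated by a reaction energy of -51.7 kcal/mol in electronic energy between the separate, relaxed molecules of the two sides at ωB97M-V/def2-TZVP//B3LYP-D3(BJ)/def2-SVP in the gas phase. The blind forecast of -45.0 kcal/mol for the reaction energy in electronic energy between the separate, relaxed molecules of the two sides at ωB97M-V/def2-TZVP//B3LYP-D3(BJ)/def2-SVP in the gas phase was 6.7 kcal/mol too high.

What does zero-point energy do to the same saddle point? Here, going from electronic energy to electronic energy with zero-point energy at B3LYP-D3(BJ)/def2-SVP in the gas phase moves the barrier, counted from the separated molecules, by 0.5 kcal/mol, which counts as about the same. For the next kind, going from electronic energy to enthalpy at B3LYP-D3(BJ)/def2-SVP in the gas phase moves the barrier, counted from the separated molecules, by 0.2 kcal/mol, which counts as about the same.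

What comes with free energy? The same saddle point then stands for a 27.9 kcal/mol barrier in free energy (harmonic, 1 atm) above the separated molecules at ωB97M-V/def2-TZVP//B3LYP-D3(BJ)/def2-SVP in the gas phase. With the low modes treated differently, it becomes a 28.6 kcal/mol barrier in free energy (low modes after Grimme, 1 atm) above the separated molecules at ωB97M-V/def2-TZVP//B3LYP-D3(BJ)/def2-SVP in the gas phase.

The standard state of a free energy names the fixed concentration or pressure at which every species is counted, and for dissolved species the customary choice is a concentration of one mole per litre. In that state the harmonic value is a 26.0 kcal/mol barrier in free energy (harmonic, 1 M) above the separated molecules at ωB97M-V/def2-TZVP//B3LYP-D3(BJ)/def2-SVP in the gas phase, and the other treatment of the low modes yields a 26.7 kcal/mol barrier in free energy (low modes after Grimme, 1 M) above the separated molecules at ωB97M-V/def2-TZVP//B3LYP-D3(BJ)/def2-SVP in the gas phase.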